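The bonds to be made and broken are read from `C[Si:7](C)(C)[C@@H:5]1[CH:4]=[CH:9][C:1](F)=[CH:8]1>>C[Si:7](C)(C)[C@H:4]1[CH:5]=[CH:8][C:1](F)=[CH:9]1`: Si7-C4 forms and Si7-C5 breaks. The step drawn here, read from left to right, is a [1,5]-sigmatropic shift of a silyl group around a cyclopentadiene ring.

In the reactant the ring consists of five carbons, C5, C4, C9, C1 and C8, and C5 is its one saturated member: it carries one hydrogen and the trimethylsilyl group, attached through Si7. The drawing places two double bonds in the rest of the ring, C4-C9 and C1-C8, with C9-C1 as the single bond between them. C5 is tied to C8 by a single bond. Atom C4 carries one hydrogen and is bonded directly to C5, so the silicon passes to a neighbouring ring carbon. The fluorine sits on C1, which carries no hydrogen. C1 is bonded to C8 and C9, and it lies two bonds away from C5 through C8 and two bonds away from C4 through C9. C8 and C9 each carry one hydrogen. Si7 carries three methyl groups, and these remain in place through the step, so silicon has four bonds to carbon at both ends of the reaction as drawn.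

In the same step the double bonds of the ring shift. C4-C9 drops to a single bond. C1-C8 drops to a single bond. C5-C8 rises to a double bond. C9-C1 rises to a double bond. C4 thereby becomes the saturated ring carbon, now carrying the silyl group and its hydrogen, and C5 becomes a doubly bonded carbon with its one hydrogen. C1 keeps its fluorine and remains doubly bonded, now to C9 in place of C8.

In the reactant C8 is the ring neighbour of the silyl-bearing carbon and is doubly bonded to the fluorine-bearing C1; in the product C9 has that role. The two plain structures differ only in the mark at the stereocentre, so the product is the mirror image of the reactant, and the step as drawn converts one enantiomer into the other. The stereocentre is C5 in the reactant and C4 in the product.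

Energies are electronic, at B3LYP-D3(BJ)/def2-SVP in the gas phase, counted from the minimum at the reactant end of the path; how far a bond has come means the share made of its change in Wiberg bond order between the path's two ends. The step has a barrier of 15.6 kcal/mol and a reaction energy of 0.0 kcal/mol. The saddle point in numbers: Si7-C4 2.21 Å (bond order 0.38) and Si7-C5 2.21 Å (bond order 0.38). There the two forming and breaking bonds have come 50% of their way on the mean; in its class, 209 steps computed alike, the median is 51% and eight of ten lie between 49% and 54%: this step lies at the lower edge of that span, within a point of its end. Halved at the median of their reaction energies, +1.8 kcal/mol, these steps show a median of 50% at the saddle points of the half with the lower reaction energies and of 52% in the other half: in this class the bonds have come less far at the saddle points of the steps with the lower reaction energies; this step is of the half with the lower reaction energies. Three classes, computed alike and ordered by their median reaction energies, each with that median and, behind it, the median of how far the bonds have come at its saddle points: 68 steps of the kind a diimide reduction of an alkyne: -89.5 kcal/mol, 15%; 183 steps of the kind a 1,3-dipolar cycloaddition of an azimine to an alkene: -29.1 kcal/mol, 39%; this step's own class, 209 steps: +1.8 kcal/mol, 51%. Eight of ten or more of the steps of this step's class keep within 3 points of its median; allow for as much on a next step of the class; less far the lower that next step's reaction energy.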